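Bonds to make and break, straight from the drawing: `O=[C:9]=[C:4](Cl)Cl.C[C:3]#[C:7]Cc1ccccc1>>C[C:3]1=[C:7](Cc2ccccc2)[C:4](Cl)(Cl)[C:9]1=O`. The step drawn here, read from left to right, is a [2+2] cycloaddition of a ketene with an alkyne to a cyclobutenone.

New on the product side are C4-C7 and C9-C3, two carbon-carbon single bonds, each joining an atom of the ketene to an atom of the alkyne. C4-C9 drops to a single bond: on the left it is the double bond of the ketene, on the right a bond of the new ring. C3-C7 is the triple bond of the alkyne on the left and a double bond on the right. No atom leaves; the product holds every atom of both starting molecules.

Now the molecules. The ketene, `O=[C:9]=[C:4](Cl)Cl`, is dichloroketene: C9 is the carbonyl carbon, and C4, the far end of the chain, carries both chlorines. The alkyne, `C[C:3]#[C:7]Cc1ccccc1`, has two different ends: C3 carries a methyl group, and C7 carries a benzyl group, a methylene with a phenyl ring on it. Neither alkyne carbon has a hydrogen. The product, `C[C:3]1=[C:7](Cc2ccccc2)[C:4](Cl)(Cl)[C:9]1=O`, is a single molecule with a four-membered ring, and the pairing in it is specific: the carbon with the two chlorines sits on the benzyl end of the alkyne, and the carbonyl carbon sits on the methyl end. On the right, C4 is a saturated ring carbon, and C3 and C7 are the two alkene carbons, each with one group outside the ring.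

Each reaction energy is the difference between the separate, relaxed molecules of the two sides: what the product side has, less what the reactant side has; geometries, harmonic frequencies and energies are all computed at B3LYP-D3(BJ)/def2-SVP in the gas phase; throughout this class two molecules become one; free energies are for ideal gases at 298.15 K, each species at 1 atm; the entropy term of a correction is minus that temperature times the change of entropy, so a loss of entropy gives it a plus sign. The electronic reaction energy of this step, -62.9 kcal/mol, becomes -44.5 kcal/mol in free energy: the correction amounts to +18.4 kcal/mol. +16.2 kcal/mol is the entropy term by itself: two freely moving molecules have become one, which trades translation and rotation for vibration; beside the entropy term stands +2.2 kcal/mol of zero-point energy and thermal enthalpy. Whatever the class, over 30,148 computed steps in which two molecules become one, the largest with 28 non-hydrogen atoms, the corrections centre on a median of +18.1 kcal/mol, with four in five between +16.0 kcal/mol and +19.8 kcal/mol; a step of an unknown class can go by the rule by the count of molecules: add 18.1 kcal/mol to its electronic reaction energy, with a margin of 2.1 kcal/mol. The margin is too narrow for some kinds of joining, though, whose correction is only about 15 kcal/mol. In this one class 108 steps are counted: median correction +16.4 kcal/mol, four fifths of them between +15.1 kcal/mol and +18.1 kcal/mol; the step told here stands over that range. For a further step of the class: add 16.4 kcal/mol to its electronic reaction energy to obtain the one in free energy; margin 1.7 kcal/mol (how far that range reaches from its median: at least four in five of the counted steps stay within that margin); the margins told here describe the correction's spread, not the reaction energy's accuracy. On this step, by the count of molecules alone, -62.9 kcal/mol plus 18.1 kcal/mol gives -44.8 kcal/mol, which lies 0.3 kcal/mol from the computed -44.5 kcal/mol: inside the count's margin of 2.1 kcal/mol. The class's rule yields -62.9 kcal/mol plus 16.4 kcal/mol, that is -46.5 kcal/mol, and leaves 2.0 kcal/mol to the computed -44.5 kcal/mol: outside the class's margin of 1.7 kcal/mol; of the two the rule by the count of molecules lands nearer.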